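In `C1CC1[C:9]#[CH:3].C[BH:6]C>>C[B:6](C)[C:9](C1CC1)=[CH2:3]`, the bonds to be made are C9-B6 and C3-H6, and the bond to be broken is B6-H6.

The step drawn here, read from left to right, is a hydroboration of an alkyne by a free monomeric borane, boron and hydrogen adding to one side over four centres.

The alkyne `[CH:3]#[C:9]C1CC1` is ethynylcyclopropane: a three-membered carbon ring bearing an ethynyl group. Its C9 is bonded to the ring, and C3 is the terminal carbon, with one hydrogen of its own. The borane `C[BH:6]C` is dimethylborane, in which B6 carries two methyl groups and H6. The product `[CH2:3]=[C:9]([B:6](C)C)C1CC1` is one molecule, an alkenylborane. In it C9 carries B6 and the cyclopropyl ring, and C3 is a methylene end carrying the former H6 and the hydrogen it brought from the alkyne. C9-C3, drawn triple in the alkyne, is drawn double in the product.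

The comparison is of electronic energies in the gas phase; reaction energies are differences between the separate, relaxed molecules of the two sides; only the level of the energy changes: the geometries are those of B3LYP-D3(BJ)/def2-SVP. For this step the calculation gives a reaction energy of -50.9 kcal/mol at B3LYP-D3(BJ)/def2-SVP and of -46.5 kcal/mol at B3LYP-D3(BJ)/def2-TZVP; the shift is +4.4 kcal/mol. Among the 104 steps counted for this class, shifts run from +4.0 kcal/mol to +5.3 kcal/mol in eight cases of ten, with a median of +4.4 kcal/mol; among those counted, this step lies inside that span. For a further step of this class, add 4.4 kcal/mol to the value at B3LYP-D3(BJ)/def2-SVP, and the result estimates its reaction energy at B3LYP-D3(BJ)/def2-TZVP, with a margin of 0.9 kcal/mol, as far as that span reaches from the median; it is the shift's spread that the margin measures: how near either level comes to the true value is another matter. On this step -50.9 kcal/mol plus 4.4 kcal/mol gives -46.5 kcal/mol, which is the value computed at B3LYP-D3(BJ)/def2-TZVP to the tenth.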